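`C[C@]1(CO)Oc2c[c:7]([cH:6]cc2N(C)C1)[N:5]([C:2](=[O:4])[C:1](=O)OCC)[CH2:3]c1ccccc1`

The molecule holds a lone benzene ring and a second benzene ring fused to a saturated ring, and N5 joins them. The fused partner of that second ring carries a ring oxygen, a ring nitrogen bearing a methyl group, and a stereogenic carbon bearing methyl and hydroxymethyl groups. N5 is bonded directly to C7 of the fused system, and methylene C3 links N5 to the lone benzene ring. N5 also bears C2, whose carbonyl oxygen is O4 and whose other neighbour, C1, is the carbon of an ethyl ester.

`C[C@]1(CO)Oc2c[c:7]([cH:6]cc2N(C)C1)[N:5]([C:2](=[O:4])[C:1](=O)OCC)[CH2:3]c1ccccc1`

The moving part is C2-N5, which joins the amide carbonyl to the nitrogen. No bond forms or breaks: this is a rotation around the bond from carbon to nitrogen in an N-aryl amide. The turn carries C3 and C7 around the axis relative to O4. The origin of both geometries and energies is OrbMol v2 (a neural network potential).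

The forecaster had a note on the starting form, the drawing and the kind of step, and no number. It took C2-N5 for a tertiary amide bond whose nitrogen lone pair was shared chiefly with the carbonyl at C2, and it judged the ring at C7 a weak rival, twisted out of the amide plane. It reasoned that the ester carbonyl at C1 made C2 more electron-poor and strengthened the partial double bond, while crowding around the adjacent carbonyls and the large nitrogen substituents raised the form at the outset, and the electron-rich ring slightly reduced nitrogen donation. On balance it placed the barrier somewhat below that of a simple dialkyl amide. It held that tertiary anilides tended to keep the aryl ring away from the carbonyl oxygen, which made the form at the outset, with C7 beside O4, the less favoured one. The finish, with C3 beside O4 and the ring next to the ester group, let the electron-rich ring interact with the electron-poor carbonyl at C1, and it committed to the finish lying lower. At the top it saw the lone pair leaving conjugation with C2, the axis lengthening and the nitrogen pyramidalising.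

OrbMol v2 aims to copy ωB97M-V/def2-TZVPD. How do the groups on N5 travel? C7 and C3 trade places: C7 is on the side of O4 at the outset, C3 at the finish. The torsion angle O4-C2-N5-C3 moves from about 170° at the outset to 68° at the top and to about 0° at the finish. At the outset the torsion angle O4-C2-N5-C7 is about 5°, at the top -67°, at the finish about 180°. At the top both groups on N5 lean toward O4, one on each face of the carbonyl plane.

What happens at the axis itself? C2-N5 goes from 1.36 Å at the outset to 1.43 Å at the top and to 1.35 Å at the finish. On the axis at the saddle point the forecaster said 1.44 Å, which is 0.01 Å too long. The angle sum at N5 goes from 359° at the outset to about 345° at the top and to 360° at the finish.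

What of the bonds around C2? At the outset C2-O4 is 1.21 Å, at the top 1.20 Å, at the finish 1.22 Å. At the top C2-C1 stands at 1.52 Å; it is 1.53 Å at the outset and 1.53 Å at the finish.

What does the ring at C7 do? N5-C7 turns as well on the way, and the tilt about N5-C7, counted from flat, moves from about 65° through about 45° at the top to about 85°.

What does the turn cost? The scale is gas-phase electronic energy, from the starting form. The step has a barrier of 18.3 kcal/mol. The path was followed from one initial conformer. The same path carries 21.5 kcal/mol for the reverse step. Counted from the start, the final form is 3.2 kcal/mol lower. For the barrier the guess was 13.5 kcal/mol, 4.8 kcal/mol too low. For the end minus the start the forecast stood at -1.5 kcal/mol, 1.7 kcal/mol too high.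

Is this the only route for the bond? Only one of the two ways over the top was followed.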